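`N#CCC[C:3]1(CCC#N)[N:2]=[N:8][CH2:1][S:9]1`

Two bonds have to be broken in this step, C1-N8 and N2-C3, and the drawing shows no bond made between atoms that were apart: `N#CCC[C:3]1(CCC#N)[N:2]=[N:8][CH2:1][S:9]1>>N#CCC[C-:3](CCC#N)[S+:9]=[CH2:1].[N:2]#[N:8]`. As drawn, from left to right, this step is a loss of dinitrogen from a 2,5-dihydro-1,3,4-thiadiazole to a reactive thiocarbonyl ylide, which goes on to a thiirane in the Barton-Kellogg olefination. The reactant, `N#CCC[C:3]1(CCC#N)[N:2]=[N:8][CH2:1][S:9]1`, is a five-membered ring of one sulfur, two nitrogen and two carbon atoms. In the labelled drawing, C3 is the ring carbon that bears both side chains, each a two-carbon chain ending in a cyano group, and it is bonded to N2 and to S9. N2 is joined to N8 by a double bond. N8 is bonded to C1, a methylene carbon, and C1 is bonded to S9, so S9 closes the ring between the two carbons.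

On the right of the arrow stand two species. One is `[N:2]#[N:8]`, made of N2 and N8 alone: N8-N2 is drawn as a triple bond there and as a double bond in the ring. The other is `[CH2:1]=[S+:9][C-:3](CCC#N)CCC#N`, an open chain in which C3 and C1 are both bonded to S9. S9 bears a formal positive charge and C3 a formal negative charge. C1-S9 rises to a double bond, and C3 keeps both of its side chains. C3-S9 is drawn as a single bond on both sides.

An energy lies beyond the drawing, and for that the path has to be followed from the reactant end. Unless something else is named, an energy here is an electronic energy at B3LYP-D3(BJ)/def2-SVP in the gas phase and a barrier is counted from the minimum at the reactant end of the path. The bond orders are of Wiberg's kind, in the IAO basis. The path has a single stage.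

The bonds to look at along it are C1-N8 and N2-C3, both in the ring. In the calculation, 1% of the way along the stretch of the path in which the bonds change, the electronic energy at B3LYP-D3(BJ)/def2-SVP in the gas phase lies 7.8 kcal/mol above the minimum at the reactant end of the path; C1-N8 measures 1.48 Å (bond order 0.99), N2-C3 measures 1.58 Å (0.90).

Where on this stretch does the transition state lie? The transition state comes at 43% of the stretch of the path in which the bonds change. How high does it stand? The calculation gives a barrier of 29.5 kcal/mol in electronic energy above the minimum at the reactant end of the path at B3LYP-D3(BJ)/def2-SVP in the gas phase. Beside that comes a barrier of 32.4 kcal/mol in electronic energy above the minimum at the reactant end of the path at ωB97M-V/def2-TZVP//B3LYP-D3(BJ)/def2-SVP in the gas phase. How far have the two breaking bonds changed there? The two breaking bonds have made 55% of their change in bond order at the transition state, on average: by that measure (under 40% early, over 60% late) it is central; where it lies on the way, in per cent of the stretch, is another measure.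

The same two bonds, C1-N8 and N2-C3, are the ones to read at the close of the stretch. In the computed path, 100% of the way along the stretch of the path in which the bonds change, the electronic energy at B3LYP-D3(BJ)/def2-SVP in the gas phase lies 14.8 kcal/mol above the minimum at the reactant end of the path; C1-N8 measures 2.79 Å (bond order 0.06), N2-C3 measures 2.61 Å (0.06). The point at 100% of that stretch is not the path's end: its energy stands 4.8 kcal/mol above the minimum at the product end of the path. For the whole step the calculation finds a reaction energy that comes to 10.0 kcal/mol in electronic energy between the minima at the two ends of the path at B3LYP-D3(BJ)/def2-SVP in the gas phase. With the geometries unchanged, a better level, ωB97M-V/def2-TZVP, gives this step a reaction energy of +5.4 kcal/mol.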